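Let us put on the board what the forecaster could see: the reactant `C=[C:7]=[C:2](O)[C:5]1(C)O[CH2:1]1`, the product `C=[C:7]1[C:2](O)=[C:5](C)O[CH2:1]1`, the list of bonds that change, and the method. It saw no length, no energy and no bond order from the calculation.

What do the drawings themselves say? In the reactant, C5 belongs to a three-membered ring with an oxygen and the methylene carbon C1, and C5 also carries a methyl group and C2. C2 bears the hydroxyl group and is doubly bonded to C7, the middle carbon of the allene. In the product, C1 is attached to C7, and a five-membered ring holds the oxygen, C1, C7, C2 and C5. So C1-C7 forms and C5-C1 breaks. C5-C2 rises to a double bond, and C2-C7 drops to a single bond. The reacting atoms C1, C5, C2 and C7 make a ring of four atoms at the saddle point.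

Now the forecast. The forecaster reasoned that a plain shift of C1 would be electronically awkward but that the substituents would make it polar. It pictured the ring oxygen feeding electrons toward C1 as C5-C1 stretches, and it pictured negative charge spread over C5, C2 and C7. The forecaster thought that this charge separation would cost energy in the absence of a solvent, but it expected the opening of the small ring and the new conjugation to pay part of that back. From this it guessed a barrier that should be demanding yet reachable. The forecaster expected heat to be released, and it guessed a transition state that would be central. It expected the breaking bond to be clearly stretched, and it expected the forming bond to be the longer of the two.

We turn to the geometry. The saddle point shows lengths of 2.38 Å for C1-C7 and 1.91 Å for C5-C1 at the transition state. For the electronic picture we need a convention: the charges are IAO charges and the bond orders are of Wiberg's kind, in the IAO basis, at B3LYP-D3(BJ)/def2-SVP on the data set's geometries. On how far each has come: C1-C7 has made 25% of its change in bond order at the transition state, and C5-C1 has made 45% of its change in bond order. The calculation also gives a bond order of 1.18 for C5-C2 and a bond order of 1.60 for C2-C7. As for the polar picture, the calculation puts a charge of -0.10 e on C1, a charge of 0.20 e on C5 and a charge of -0.07 e on C7. By this measure, the guess of negative charge on C5 does not hold: that carbon comes out positive.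

Next the energies, and again a convention: what follows is electronic energy at B3LYP-D3/TZVP in the gas phase wherever nothing else is named, with each barrier counted from the reactant as the data set optimised it on its own. The energies are the RGD1 data set's own, at B3LYP-D3/TZVP; the set assigned the saddle point to this reaction with a trained classifier and reports no path followed from it at a DFT level; bond orders and charges are ours, at B3LYP-D3(BJ)/def2-SVP on the data set's geometries. For the forward step the calculation gives a barrier of 48.5 kcal/mol in electronic energy at B3LYP-D3/TZVP in the gas phase (above the reactant as the data set optimised it on its own). Between the two sides it gives a reaction energy of -37.3 kcal/mol in electronic energy at B3LYP-D3/TZVP in the gas phase (between the molecules of the two sides, each as the data set optimised it on its own). For the way back it gives a reverse barrier of 85.8 kcal/mol in electronic energy at B3LYP-D3/TZVP in the gas phase (above the product as the data set optimised it on its own).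

We take the guesses one at a time. On the forming bond: the blind forecast of 2.30 Å for C1-C7 at the transition state came out 0.08 Å too short, which counts as a hit. On the breaking bond: the forecast of 2.05 Å for C5-C1 came out 0.14 Å too long, which counts as a hit. On where the saddle point stands between the two sides: the blind forecast that the transition state would be central does not hold: the transition state is early. On the height: the blind forecast of 33.0 kcal/mol for the barrier in electronic energy at B3LYP-D3/TZVP in the gas phase (above the reactant as the data set optimised it on its own) came out 15.5 kcal/mol too low.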